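Take a look at the ring as drawn: `C[n:2]1[n:6][c:3](-c2ccc(F)cc2)[o:8][c:4]1=O`. It has five atoms. N2 carries a methyl group, C4 carries the exocyclic oxygen and stands between N2 and O8, and C3 carries the 4-fluorophenyl ring. Now swap that one ring for a 4-pyridyl ring and you have the second molecule, `C[n:2]1[n:6][c:3](-c2ccncc2)[o:8][c:4]1=O`. What happens to these molecules? The reaction as drawn is `C[n:2]1[n:6][c:3](-c2ccc(F)cc2)[o:8][c:4]1=O>>C[N-:2][N+:6]#[C:3]c1ccc(F)cc1.O=[C:4]=[O:8]`. C3-O8 breaks, N2-C4 breaks, and carbon dioxide leaves with C4 and O8.

Where does the change sit? It sits on C3, an atom that loses its bond to O8. N6 stands between C3 and N2.

What would you expect from the structures alone? The forecaster reasoned that C3 would lose electron density as O8 departs. It thought a ring able to feed density into C3 should ease that loss. The 4-fluorophenyl ring was expected to do this through its benzene system and the lone pairs of fluorine. The 4-pyridyl ring was expected to withdraw density and make C3 reluctant to let O8 go. So the forecaster expected the 4-fluorophenyl member to have the lower barrier. It also reasoned that N2-C4 stood remote from the aryl group, and it guessed a figure for the gap between the two barriers.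

The level is ωB97M-V/def2-TZVP//B3LYP-D3(BJ)/def2-SVP in the gas phase and the energies are given in electronic energy, unless something else is named; a barrier is counted from the minimum at the reactant end of the path. On the direction of the effect, the blind forecast that the 4-fluorophenyl member would have the lower barrier holds: the barrier in electronic energy above the minimum at the reactant end of the path at ωB97M-V/def2-TZVP//B3LYP-D3(BJ)/def2-SVP in the gas phase for the 4-pyridyl member, 62.3 kcal/mol, is higher than that for the 4-fluorophenyl member, 60.7 kcal/mol. The blind forecast of 1.2 kcal/mol for the gap by which the 4-fluorophenyl member would lie below the other, both barriers taken in electronic energy above the minimum at the reactant end of the path at ωB97M-V/def2-TZVP//B3LYP-D3(BJ)/def2-SVP in the gas phase, came out 0.4 kcal/mol too small, which counts as a hit. Read from one member to the other, the barrier in electronic energy above the minimum at the reactant end of the path at ωB97M-V/def2-TZVP//B3LYP-D3(BJ)/def2-SVP in the gas phase of the 4-pyridyl member lies 1.6 kcal/mol above that of the 4-fluorophenyl member.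

Now the transition states. Which bonds do you ask about? Begin with C3-O8, the bond on the atom that carries the ring, and take N2-C4 next. The optimised structures show lengths of 2.48 Å for C3-O8 and 1.67 Å for N2-C4 at the transition state of the 4-fluorophenyl member. In the other member you find lengths of 2.45 Å for C3-O8 and 1.69 Å for N2-C4 at the transition state of the 4-pyridyl member.

How far has each bond come? The bond orders are of Wiberg's kind, in the IAO basis, at B3LYP-D3(BJ)/def2-SVP. At the transition state of the 4-fluorophenyl member, N2-C4 is less advanced than C3-O8, and C3-O8 is further along than N2-C4 at the transition state of the 4-pyridyl member. Side by side, the two members are about the same in the N2-C4 distance, the mean share of their change in bond order that the two breaking bonds have made and the synchronicity, all at the transition state. The transition state is late in both members.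

Where does the step end? It ends at `C[N-][N+]#Cc1ccc(F)cc1` with carbon dioxide, and at `C[N-][N+]#Cc1ccncc1` with carbon dioxide. For the energy of that step, the reaction energy in electronic energy between the minima at the two ends of the path at ωB97M-V/def2-TZVP//B3LYP-D3(BJ)/def2-SVP in the gas phase for the 4-fluorophenyl member, 49.1 kcal/mol, and that for the 4-pyridyl member, 48.8 kcal/mol, are about the same.

Now look at the barriers at the level used for the geometries. The calculation gives a barrier of 54.9 kcal/mol in electronic energy above the minimum at the reactant end of the path at B3LYP-D3(BJ)/def2-SVP in the gas phase for the 4-fluorophenyl member. Beside it stands a barrier of 55.5 kcal/mol in electronic energy above the minimum at the reactant end of the path at B3LYP-D3(BJ)/def2-SVP in the gas phase for the 4-pyridyl member.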